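`O=[C:1]=[CH:7]Br.CC(C)[C:5](C)=[C:3]=O>>CC(C)[C@:5]1(C)[C:1](=O)[C@@H:7](Br)[C:3]1=O`

`CO[CH:7]=[C:1]=O.CC(C)[C:5](C)=[C:3]=O>>CO[C@H:7]1[C:1](=O)[C@:5](C)(C(C)C)[C:3]1=O`

The two reactions shown share their class: either one, taken from left to right as drawn, is a [2+2] cycloaddition of two ketenes to a cyclobutane-1,3-dione.

Single change between the two: the group on C7 is a bromine atom in the bromo member and a methoxy group, attached through its oxygen, in the methoxy member. On the left-hand side of each stand two separate ketenes. One has C1 as its carbonyl carbon and C7 as the carbon double-bonded to it, with the varied group and a hydrogen on C7. The other, present in both members, has C3 as its carbonyl carbon and C5 double-bonded to it, with a methyl and an isopropyl group on C5. On the right-hand side of each stands one molecule, a four-membered carbocycle with two ketone groups across the ring from each other. In ring order the atoms are C5, C1, C7, C3. The right-hand side has two bonds that the left-hand side lacks: C7-C3 forms and C1-C5 forms. C7-C1 drops to a single bond, and so does C5-C3. The varied group sits directly on an atom whose bonds change, C7, on both sides; in the product C7 is the ring carbon between the carbonyl carbons C1 and C3.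

Lower means more negative or less positive, and a lower member is named only where the two differ by more than 1.0 kcal/mol; the level B3LYP-D3(BJ)/def2-SVP and electronic energy are common to the four reaction energies; the structures of reactants and products were optimised once, in the gas phase, and both media use them; both reaction energies are defined alike: the difference between the separate, relaxed molecules of the two sides, with the left-hand side subtracted.

In the gas phase, -34.3 kcal/mol is computed as the reaction energy of the bromo member, -36.5 kcal/mol as that of the methoxy member; the difference comes to 2.2 kcal/mol, and the lower value belongs to the methoxy member.

For the reaction energy in a conductor-like polarizable continuum model of toluene the calculation returns -35.6 kcal/mol for the bromo member and -37.7 kcal/mol for the methoxy member, so that the methoxy member lies 2.1 kcal/mol lower.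

The difference, the methoxy member's reaction energy less the bromo member's, is what a formal exchange would cost or give: the methoxy member's reaction forwards together with the bromo member's backwards.

Putting the conductor-like model of toluene in place of the gas phase shifts the bromo member's reaction energy by -1.3 kcal/mol and the methoxy member's by -1.2 kcal/mol; the difference reads -2.2 kcal/mol in the gas phase and -2.1 kcal/mol in the conductor-like model of toluene and so changes by 0.1 kcal/mol.

For 31 pairs from 32 reactions of the class, a pair's difference changes by a median of 0.1 kcal/mol, against 1.3 kcal/mol for a reaction energy alone, both as sizes; in eight pairs out of ten the change is 0.2 kcal/mol or less; ranking is possible in the gas phase for 25 pairs: in the conductor-like model of toluene the ranking comes out the same in 24, opposite in none, too close to call in 1; this pair is part of that count.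

For a pair of the class that was not counted, the difference in the gas phase serves as the estimate in the conductor-like model of toluene, to within 0.2 kcal/mol eight times out of ten; the lower member stays the lower in 24 of 25 pairs that can be ranked; single reaction energies are shifted at least twice as much, 1.3 kcal/mol against 0.1 kcal/mol in the median; what is measured is the change of medium, not the error of the continuum model.

Held against that rule, this pair's difference changes by 0.1 kcal/mol, within the rule's 0.2 kcal/mol; the ranking is the same both times: the methoxy member lies lower in the gas phase and in the conductor-like model of toluene.

How often such an estimate holds was counted on some computed cases of the class; for further cases it may hold less often.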